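The one bond to be made in `CC(C)C[C:5](/[CH:2]=[N:6]/C)=[N+:7]=[N-:3]>>CC(C)C[c:5]1[cH:2][n:6](C)[n:3][n:7]1` is N6-N3, and C2-C5, N6-C2, C5-N7 and N7-N3 are the bonds that have to change order. The step drawn here, read from left to right, is a ring closure of an alpha-diazoimine to a 1,2,3-triazole. Every pair of atoms bonded in the reactant is still bonded in the product, so nothing has to be broken outright.

The reactant, `C/[N:6]=[CH:2]/[C:5](CC(C)C)=[N+:7]=[N-:3]`, is an open chain built around C5. This carbon carries three groups: the isobutyl group through its methylene end, the diazo unit through N7, and the imine carbon C2, which bears one hydrogen. In the diazo unit N7 is the central nitrogen, with a formal positive charge, and N3 is the terminal nitrogen, with a formal negative charge; the two are joined by a double bond as drawn. The imine double bond links C2 to N6, and N6 carries the methyl group. The imine is drawn with C5 and that methyl group on opposite sides of N6-C2. Counted along the chain from N3 through N7, C5 and C2 to N6, the two ends are five atoms apart, both included, so joining N3 to N6 closes a ring of five atoms.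

In the product, `CC(C)C[c:5]1[cH:2][n:6](C)[n:3][n:7]1`, N6-N3 is the new bond, and the five-membered ring carries no formal charges. Written with localised bonds, the ring has N6-C2 and C5-N7 each dropping to a single bond, while C2-C5 rises to a double bond. N6 now bears its methyl group and two ring bonds.

On geometries from B3LYP-D3(BJ)/def2-SVP throughout: electronic energies in the gas phase, with barriers from the reactant at its lowest located minimum. This step's barrier is 13.9 kcal/mol at M06-2X/def2-TZVP and 11.0 kcal/mol at ωB97M-V/def2-TZVP: it moves by -2.9 kcal/mol. Eight of ten of the 65 steps of its class computed alike show a move between -3.0 kcal/mol and -1.9 kcal/mol, with a median of -2.4 kcal/mol: this step lies inside that span. The barrier at M06-2X/def2-TZVP with the class's median added came within 0.6 kcal/mol of the barrier at ωB97M-V/def2-TZVP in eight of ten or more of these steps: allow for as much on a next step of the class. On this step itself 13.9 kcal/mol with the median added gives 11.5 kcal/mol, 0.5 kcal/mol from the 11.0 kcal/mol at ωB97M-V/def2-TZVP: within that allowance; with nothing added the two barriers lie 2.9 kcal/mol apart; this step is one of the 65 steps counted.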